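`COC(=O)OC(C)(C)[C:4]#[CH:7].C[S:9][OH:1]>>COC(=O)OC(C)(C)/[CH:4]=[CH:7]/[S@:9](C)=[O:1]`

`CCC(=O)C(C)(C)[C:4]#[CH:7].C[S:9][OH:1]>>CCC(=O)C(C)(C)/[CH:4]=[CH:7]/[S@:9](C)=[O:1]`

Taken from left to right as drawn, each of the two reactions is a syn addition of a sulfenic acid to an alkyne over five centres, giving the vinyl sulfoxide.

Both reactions have the same sulfenic acid on the left-hand side: S9 carries a methyl group and is bonded to O1, and O1 carries H1. Beside the acid stands an alkyne with C7 as its terminal carbon and C4 as its inner carbon. C4 is bonded to a carbon that also bears two methyl groups. The right-hand side of each reaction is one molecule, the vinyl sulfoxide, in which S9 is bonded to C7. Two bonds stand there that the left-hand side lacks: C4-H1 and C7-S9. One bond is gone: O1-H1 breaks. C4-C7, a triple bond on the left-hand side, is a double bond on the right-hand side, and O1-S9 goes from a single to a double bond. The one changed group is the remaining substituent on the carbon bonded to C4. In the methoxycarbonyloxy member it is the methoxycarbonyloxy group, joined through an oxygen atom. In the propanoyl member it is the propanoyl group, joined through its carbonyl carbon. On both sides of both reactions, this group sits on the atom next to C4.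

Only the medium changes; the reaction energies stay electronic and at B3LYP-D3(BJ)/def2-SVP; which member has the lower, that is the more negative, reaction energy is said only for differences above 1.0 kcal/mol; in the solvent model no structure is relaxed again: reactants and products stand as optimised in the gas phase; for both members the reaction energy is taken between the separate, relaxed molecules of the two sides, right-hand side less left-hand side.

For the reaction energy in the gas phase the calculation returns -29.5 kcal/mol for the methoxycarbonyloxy member and -25.5 kcal/mol for the propanoyl member: a difference of 4.0 kcal/mol, and the methoxycarbonyloxy member lies lower.

In a conductor-like polarizable continuum model of acetonitrile the methoxycarbonyloxy member shows a reaction energy of -28.2 kcal/mol, the propanoyl member one of -25.7 kcal/mol; the difference comes to 2.5 kcal/mol, and the lower value belongs to the methoxycarbonyloxy member.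

On paper, the propanoyl member's reaction forwards and the methoxycarbonyloxy member's backwards add up to an exchange, whose energy is the propanoyl member's reaction energy less the methoxycarbonyloxy member's.

The shifts from the gas phase to the conductor-like model of acetonitrile are +1.3 kcal/mol (the methoxycarbonyloxy member) and -0.2 kcal/mol (the propanoyl member); the difference between the two changes by 1.5 kcal/mol, from +4.0 kcal/mol to +2.5 kcal/mol.

Within the class (279 counted pairs from 200 reactions), signs aside, the median is 0.9 kcal/mol for a reaction energy's shift and 0.5 kcal/mol for a difference's change, and 1.0 kcal/mol bounds the change in eight pairs out of ten; a lower member can be named in the gas phase in 191 pairs: in the conductor-like model of acetonitrile the same member is lower in 176, the other in none, and the call is too close in 15; the pairs counted for the class include this pair.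

For one more pair from the class, the difference in the conductor-like model of acetonitrile can be put equal to the one in the gas phase, a rule that is off by 1.0 kcal/mol or less eight times out of ten; of the 191 ranked pairs the ranking survives in 176; single reaction energies are shifted more, but less than twice as much: 0.9 kcal/mol against 0.5 kcal/mol in the median; agreement between the two settings is counted; the accuracy of the continuum model is a separate matter.

Held against that rule, this pair's difference changes by 1.5 kcal/mol, outside the rule's 1.0 kcal/mol; and the methoxycarbonyloxy member keeps the lower reaction energy from the gas phase to the conductor-like model of acetonitrile.

How often such an estimate holds was counted on some computed cases of the class; for further cases it may hold less often.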